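`C/[CH:6]=[S+:4]/[O-:8].CC(C)(C)C(=O)[CH:1]=[CH2:2]`

Notes to self on this one. The bonds change in a ring of five reacting atoms at the saddle point: C6, S4, O8, C1 and C2, in an exo transition state, with the ketone's carbonyl group s-cis to the C2-C1 double bond. Drawn out, the reaction is `C/[CH:6]=[S+:4]/[O-:8].CC(C)(C)C(=O)[CH:1]=[CH2:2]>>CC(C)(C)C(=O)[C@@H:1]1[O:8][S:4][C@@H:6](C)[CH2:2]1`. The step drawn here, read from left to right, is a 1,3-dipolar cycloaddition of a sulfine (a thiocarbonyl oxide) to an alkene. This sulfine has two forms, and this step starts from the one with the larger group on carbon across from the oxygen; its barrier and reaction energy count from that form alone. In the sulfine, C6 is double-bonded to S4, and S4 is bonded to O8. S4 carries the formal positive charge, O8 the formal negative one, and C6 bears a methyl group and one hydrogen. The other molecule is tert-butyl vinyl ketone. Its C2-C1 double bond has a methylene end at C2, and C1 bears one hydrogen and the carbonyl group, whose carbon holds the tert-butyl group. Two bonds form: C6-C2 joins the sulfine carbon to the methylene end, and O8-C1 joins the sulfine oxygen to the carbon with the carbonyl group. C6-S4 drops to a single bond, and C2-C1 drops to a single bond. The new ring carries no formal charge on S4 or O8; C6 now bears S4, C2, the methyl group and one hydrogen, and C1 bears O8, C2, the carbonyl group and one hydrogen. Both barriers count from the separated molecules, at B3LYP-D3(BJ)/def2-SVP in the gas phase, with geometries and harmonic frequencies of that level; in this class two molecules meet at the saddle point. To the electronic barrier is added the change in zero-point energy, the energy that a molecule's vibrations keep even at absolute zero. This step has an electronic barrier of 2.1 kcal/mol; with zero-point energy it stands at 3.8 kcal/mol: a correction of +1.7 kcal/mol. Among 491 steps of this class the correction runs from +1.3 kcal/mol to +1.8 kcal/mol in four cases of five, with +1.5 kcal/mol as its median; the step told here lies inside that range. An estimate for a further step of the class: its electronic barrier and 1.5 kcal/mol on top, give or take 0.3 kcal/mol; at least four counted steps in five bear that out. This step's own sum, 3.6 kcal/mol, misses the computed 3.8 kcal/mol by 0.2 kcal/mol: inside the margin. A basis as small as def2-SVP describes oxidised sulfur poorly. On the same geometries the more reliable ωB97M-V/def2-TZVP gives this step an electronic barrier of 14.0 kcal/mol.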